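In the reactant `CC(C)(C)/[CH:3]=[CH:7]/[O:4][CH2:1]/[CH:5]=[CH:2]\C` an oxygen atom, O4, links a vinyl unit, C3 and C7, to an allyl unit, C1, C5 and C2. C3 carries a tert-butyl group, placed trans to O4 across the double bond. C2 carries a methyl group, placed cis to C1 across its double bond. These two substituted carbons are the ends that must meet. C3-C2 forms, O4-C1 breaks, C7-O4 rises to a double bond, C1-C5 rises to a double bond, C3-C7 drops to a single bond and C5-C2 drops to a single bond. The product is the aldehyde `CC(C)(C)[C@@H:3]([C@@H:2](C)[CH:5]=[CH2:1])[CH:7]=[O:4]`, in which C3 and C2 are neighbouring stereocentres and C1 is a terminal methylene end. At the transition state the reacting atoms form a ring of six atoms in a chair shape.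

The forecaster reasoned that the trans tert-butyl group would take a pseudo-equatorial place in the chair and cost the saddle point only some general hindrance at the new bond. It reasoned that the cis methyl group would be forced into a pseudo-axial place, which should add to the climb. Alkyl groups on both meeting carbons were also expected to weaken the bond-forming interaction, so the barrier should lie above that of the unsubstituted parent ether. For the energy of reaction, the forecaster argued that trading the ether linkage and a carbon-carbon double bond for a carbonyl group and a carbon-carbon single bond should release energy. It expected the tert-butyl group beside the new stereocentre at C2 to take away part of that release.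

A word on conventions comes before any energy: the level is ωB97M-V/def2-TZVP//B3LYP-D3(BJ)/def2-SVP in the gas phase and the energies are given in electronic energy, unless something else is named; a barrier is counted from the reactant at its lowest located minimum. For this saddle point the calculation gives a barrier in electronic energy above the reactant at its lowest located minimum at ωB97M-V/def2-TZVP//B3LYP-D3(BJ)/def2-SVP in the gas phase that comes to 34.2 kcal/mol. On the height of the climb, the blind forecast of 31.0 kcal/mol for the barrier in electronic energy above the reactant at its lowest located minimum at ωB97M-V/def2-TZVP//B3LYP-D3(BJ)/def2-SVP in the gas phase was 3.2 kcal/mol too low. The energy change of the step is a reaction energy of -13.3 kcal/mol in electronic energy between the separate, relaxed molecules of the two sides at ωB97M-V/def2-TZVP//B3LYP-D3(BJ)/def2-SVP in the gas phase. The blind forecast of -16.0 kcal/mol for the reaction energy in electronic energy between the separate, relaxed molecules of the two sides at ωB97M-V/def2-TZVP//B3LYP-D3(BJ)/def2-SVP in the gas phase was 2.7 kcal/mol too low.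

The same saddle point can be quoted in other kinds of energy. Zero-point energy is the vibrational energy that a molecule keeps even in its lowest vibrational state. With this term added, going from electronic energy to electronic energy with zero-point energy at B3LYP-D3(BJ)/def2-SVP in the gas phase lowers the barrier, counted from the reactant at its lowest located minimum, by 1.2 kcal/mol. Going from electronic energy to enthalpy at B3LYP-D3(BJ)/def2-SVP in the gas phase lowers the barrier, counted from the reactant at its lowest located minimum, by 1.8 kcal/mol. The harmonic treatment then yields a barrier in free energy (harmonic, 1 atm) above the reactant at its lowest located minimum at ωB97M-V/def2-TZVP//B3LYP-D3(BJ)/def2-SVP in the gas phase that comes to 35.1 kcal/mol. When the low modes are treated after Grimme, going from electronic energy to free energy (low modes after Grimme, 1 atm) at B3LYP-D3(BJ)/def2-SVP in the gas phase moves the barrier, counted from the reactant at its lowest located minimum, by 0.0 kcal/mol, which counts as about the same. At the other standard state the result is a barrier in free energy (harmonic, 1 M) above the reactant at its lowest located minimum at ωB97M-V/def2-TZVP//B3LYP-D3(BJ)/def2-SVP in the gas phase that comes to 35.1 kcal/mol.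

The starting point of the count is the remaining choice. Counting from the end of the path itself leads to a barrier in electronic energy above the minimum at the reactant end of the path at ωB97M-V/def2-TZVP//B3LYP-D3(BJ)/def2-SVP in the gas phase that comes to 33.0 kcal/mol.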